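Which bonds change when these two molecules meet, and how high is the barrier? Let us go slowly, beginning with the drawing: `[CH:1]#[N+:5][CH2-:8].C[C:2](C1CC1)=[CH2:4]>>C[C@@:2]1(C2CC2)[CH:1]=[N:5][CH2:8][CH2:4]1`. The step drawn here, read from left to right, is a 1,3-dipolar cycloaddition of a nitrile ylide to an alkene. The ylide is a chain of three heavy atoms. C1 bears one hydrogen and is triple-bonded to N5, which carries the positive charge, and N5 is bonded to C8, a methylene carbon with the negative charge. The alkene has a terminal methylene carbon, C4, double-bonded to C2, and C2 carries a methyl group and a cyclopropyl group. Two bonds form: C1-C2 joins one end of the ylide to the substituted alkene carbon, and C8-C4 joins the two methylene carbons. C2-C4 drops to a single bond. The product is an uncharged five-membered ring of C1, C2, C4, C8 and N5, with a double bond from C1 to N5 and C2 drawn as a stereocentre. The zero of every barrier is the separated molecules; all barriers rest on electronic energies from B3LYP-D3(BJ)/def2-SVP; nothing was optimised in a solvent model: the gas-phase geometries are kept, and the energy in such a model is computed on them as they are. This step's barrier stands at 6.9 kcal/mol in the gas phase and at 8.3 kcal/mol in a conductor-like polarizable continuum model of toluene, and the shift is +1.4 kcal/mol. With 166 steps of this class counted, the barrier shifts by a median of +1.0 kcal/mol, in eight of ten steps by +0.5 kcal/mol to +1.5 kcal/mol; this step is one of the counted; it lies within that span. For a further step that belongs to this class, the barrier in the gas phase plus 1.0 kcal/mol serves as the estimate of the one in the conductor-like model of toluene, the margin being 0.5 kcal/mol, the span's greatest distance from the median; the margin is as wide as the shift scatters in the class and says nothing of a model's accuracy. This step's barrier by the rule is 6.9 kcal/mol plus 1.0 kcal/mol, which is 7.9 kcal/mol; in the conductor-like model of toluene the calculation finds 8.3 kcal/mol; the two lie 0.4 kcal/mol apart, inside the margin; had nothing been added, 1.4 kcal/mol would lie between the two.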